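`C/[C:2](=[C:9](\N)O)[CH2:3][CH:4]=O`

C3-C9 and C2-C4 form and C3-C4 breaks in the reaction `C/[C:2](=[C:9](\N)O)[CH2:3][CH:4]=O>>C[C:2]1([CH:4]=O)[C:9](N)(O)[CH2:3]1`. A class means here the same pattern of bonds that form, break or change their order, between the same elements; its members are steps of two public data sets, computed anew. The reactant holds no ring. Its backbone runs from C9 through C2 and C3 to C4, and a methyl group branches off at C2. C9 and C2 are joined by a carbon-carbon double bond, and neither of these two carbons bears a hydrogen. C9 carries an amino group and a hydroxyl group, both on the same carbon. C2 carries the methyl group and the methylene carbon C3, which leaves the alkene with four substituents and none of them hydrogen. C3 has two hydrogens and stands between the alkene carbon C2 and the aldehyde carbon C4. C4 bears one hydrogen and a doubly bonded oxygen, and the carbon-oxygen double bond is drawn the same on both sides of the reaction. Three carbons of the backbone and the aldehyde carbon are thus the atoms that take part. C3-C9 forms between the methylene carbon and the carbon with the amino and hydroxyl groups. C2-C4 forms between the methyl-bearing alkene carbon and the aldehyde carbon. C3-C4 breaks, and the aldehyde group changes its point of attachment from the methylene carbon to its neighbour. C9-C2 drops to a single bond. At the saddle point the reacting atoms form a ring of four atoms. The product holds a new three-membered ring of C2, C3 and C9, in which C2 bears the methyl group and the aldehyde group, C9 bears the amino and hydroxyl groups, and C3 is a methylene carbon. Electronic energies in the gas phase, barriers from the minimum at the reactant end of the path; both levels on geometries from B3LYP-D3(BJ)/def2-SVP. The barrier of this step: 68.1 kcal/mol at M06-2X/def2-TZVP; 68.6 kcal/mol at ωB97M-V/def2-TZVP; the move, +0.5 kcal/mol. Among the 256 steps of its class computed alike the median move is +0.8 kcal/mol; between -0.4 kcal/mol and +2.1 kcal/mol lie eight of ten: this step lies inside that span. Add the class's median to a barrier at M06-2X/def2-TZVP: in eight of ten or more of these steps the sum lay within 1.3 kcal/mol of the barrier at ωB97M-V/def2-TZVP; on a next step of the class allow for as much. On this step itself 68.1 kcal/mol with the median added gives 68.9 kcal/mol, 0.3 kcal/mol from the 68.6 kcal/mol at ωB97M-V/def2-TZVP: within that allowance; taken as it is, the barrier at M06-2X/def2-TZVP misses that at ωB97M-V/def2-TZVP by 0.5 kcal/mol; this step is one of the 256 steps counted.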